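The reactant `[CH2:3]=[C:5](/[CH:9]=[CH:8]\[CH:7]=[CH:10]/[CH3:2])CC` is an open carbon chain with three double bonds. C5 carries an ethyl group and the methylene end C3, and from C5 the chain runs through C9, C8, C7 and C10 to C2, a methyl group at the other end. In the product `[CH2:2]=[CH:10]/[CH:7]=[CH:8]\[CH:9]=[C:5](/[CH3:3])CC`, H2 has moved from C2 to C3. H2-C3 forms and H2-C2 breaks. Along the chain, C5-C3 drops to a single bond and C9-C5 rises to a double bond. C8-C9 drops to a single bond and C7-C8 rises to a double bond. C10-C7 drops to a single bond and C2-C10 rises to a double bond. C3 thus ends as a methyl group on C5, and C2 ends as a methylene end.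

How high is the saddle point of this hydrogen transfer? From which minimum is its height counted, and how far does the number depend on the level of theory? For the energies that answer these questions, the level is ωB97M-V/def2-TZVP//B3LYP-D3(BJ)/def2-SVP in the gas phase and the energies are given in electronic energy, unless something else is named; a barrier is counted from the reactant at its lowest located minimum. In the calculation, the hydrogen transfer from C2 to C3 has a 25.6 kcal/mol barrier in electronic energy above the reactant at its lowest located minimum at ωB97M-V/def2-TZVP//B3LYP-D3(BJ)/def2-SVP in the gas phase. The reactant end of the path is a starting point of its own, and the minimum found there serves as the zero of a second count. The same saddle point also carries a 23.4 kcal/mol barrier in electronic energy above the minimum at the reactant end of the path at ωB97M-V/def2-TZVP//B3LYP-D3(BJ)/def2-SVP in the gas phase.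

The next question concerns the level of theory. For this saddle point, the barrier in electronic energy above the reactant at its lowest located minimum in the gas phase, always with the saddle point and the minima on both sides as optimised at B3LYP-D3(BJ)/def2-SVP, comes to 19.7 kcal/mol at B3LYP-D3(BJ)/def2-SVP, 19.7 kcal/mol at PBE0-D3(BJ)/def2-TZVP, 23.2 kcal/mol at ωB97X-D/6-311+G(d,p), 21.6 kcal/mol at ωB97X-D/def2-SVP and 25.6 kcal/mol at ωB97M-V/def2-TZVP. Each result can then be set against the value at the level of the geometries themselves. In the first comparison, going from B3LYP-D3(BJ)/def2-SVP to PBE0-D3(BJ)/def2-TZVP//B3LYP-D3(BJ)/def2-SVP, in electronic energy in the gas phase, moves the barrier, counted from the reactant at its lowest located minimum, by 0.0 kcal/mol, which counts as about the same. In the second, going from B3LYP-D3(BJ)/def2-SVP to ωB97X-D/6-311+G(d,p)//B3LYP-D3(BJ)/def2-SVP, in electronic energy in the gas phase, raises the barrier, counted from the reactant at its lowest located minimum, by 3.5 kcal/mol. In the third, going from B3LYP-D3(BJ)/def2-SVP to ωB97X-D/def2-SVP//B3LYP-D3(BJ)/def2-SVP, in electronic energy in the gas phase, raises the barrier, counted from the reactant at its lowest located minimum, by 1.8 kcal/mol.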